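In `COC(=O)[c:4]1[n:9][n:2][cH:10][n:1][n:6]1`, a six-membered ring of four nitrogen and two carbon atoms, C4 carries the methyl ester group and has N9 and N6 as ring neighbours, while C10, across the ring from it, carries a hydrogen and has N2 and N1 as ring neighbours. In the alkyne `[CH:7]#[C:8]C(C)C`, the internal carbon C8 carries an isopropyl group and the terminal carbon C7 carries a hydrogen. The reaction as drawn is `COC(=O)[c:4]1[n:9][n:2][cH:10][n:1][n:6]1.CC(C)[C:8]#[CH:7]>>COC(=O)[C@@:4]12[N:9]=[N:2][C@@H:10]([N:1]=[N:6]1)[CH:7]=[C:8]2C(C)C`. As drawn, from left to right, this step is a Diels-Alder reaction of an azine with an alkyne.

The drawing pairs the ester-bearing carbon with the isopropyl-bearing carbon, and the two hydrogen-bearing carbons with each other. Two bonds form, C4-C8 and C10-C7. The triple bond C8-C7 drops to a double bond. In the nitrogen-containing ring, C4-N9, C4-N6, N2-C10 and N1-C10 each drop to a single bond, and N9-N2 and N6-N1 each rise to a double bond. The product has a bicyclic skeleton with C4 and C10 as bridgeheads, linked by three bridges of two atoms each, every bridge a double bond: two between nitrogen atoms and one between carbon atoms. C4 now bears the ester group, N9, N6 and C8; C10 bears a hydrogen, N2, N1 and C7.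

Both barriers start from the separated molecules; B3LYP-D3(BJ)/def2-SVP, gas phase, is the level of geometries, harmonic frequencies and energies alike; in this class two molecules meet at the saddle point. A barrier with zero-point energy is the electronic barrier plus the change in the energy that vibrations retain at absolute zero. On this step a correction of +1.1 kcal/mol links the electronic barrier, 8.4 kcal/mol, to the barrier with zero-point energy, 9.5 kcal/mol. Among 182 steps of this class the correction runs from +0.8 kcal/mol to +1.5 kcal/mol in four cases of five, with +1.1 kcal/mol as its median; the step told here lies inside that range. With only the electronic barrier of a further step in hand: add 1.1 kcal/mol, keep 0.4 kcal/mol as margin; at least four of five counted steps lay inside. On this step the rule predicts 9.5 kcal/mol, the calculation finds 9.5 kcal/mol, 0.0 kcal/mol away, inside the margin.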